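How high is the barrier of this step, and what does that number mean when one saddle point can be quoted in so many ways?

Let us go slowly and start from the drawing: `CN(C)C(=O)[CH:7]=[N+:9]=[N-:6].c1cc([C:2]#[CH:4])ccn1>>CN(C)C(=O)[C@H:7]1[N:9]=[N:6][CH:4]=[C:2]1c1ccncc1`. C7 carries a hydrogen and the dimethylamide group, and it is bonded to N9, which is bonded to the terminal N6. In the other partner, C2 carries the pyridine ring and C4 carries a hydrogen. Two bonds form, C7-C2 and N6-C4, while C7-N9 drops to a single bond and C2-C4 drops to a double bond. The product ring has five atoms.

As drawn, from left to right, this step is a 1,3-dipolar cycloaddition of a diazo compound to an alkyne.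

Before any calculation, what might a chemist think from these structures? One would expect the amide group to make the diazo carbon a sluggish nucleophile. The forecaster expected the pyridine ring to pull down the frontier levels of the alkyne and partly compensate. The forecaster judged alkynes to be less reactive dipolarophiles than activated alkenes. The forecaster expected the step to be strongly downhill because two new bonds would replace an alkyne pi bond and the diazo pi system.

Now we need a convention for the numbers. The setting, unless another is named: electronic energy, ωB97M-V/def2-TZVP//B3LYP-D3(BJ)/def2-SVP, the gas phase, with a barrier measured from the separated molecules.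

On that footing, the step has a barrier of 16.9 kcal/mol at ωB97M-V/def2-TZVP//B3LYP-D3(BJ)/def2-SVP in the gas phase, in electronic energy, above the separated molecules. Concerning this height, the blind forecast of 17.0 kcal/mol for the barrier in electronic energy above the separated molecules at ωB97M-V/def2-TZVP//B3LYP-D3(BJ)/def2-SVP in the gas phase proved 0.1 kcal/mol too high, which counts as a hit.

Now hold the saddle point fixed and change only the kind of energy, starting from that bare electronic value. Zero-point energy comes first, with a barrier of 18.0 kcal/mol at ωB97M-V/def2-TZVP//B3LYP-D3(BJ)/def2-SVP in the gas phase, in electronic energy with zero-point energy, above the separated molecules. Next stands a barrier of 17.5 kcal/mol at ωB97M-V/def2-TZVP//B3LYP-D3(BJ)/def2-SVP in the gas phase, in enthalpy, above the separated molecules.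

The free energy of activation is the difference in Gibbs free energy between the saddle point and the separated reactants, the quantity that enters the rate constant of transition-state theory.

For this step, the calculation assigns a barrier of 31.2 kcal/mol at ωB97M-V/def2-TZVP//B3LYP-D3(BJ)/def2-SVP in the gas phase, in free energy (harmonic, 1 atm), above the separated molecules. A new treatment of the low modes brings a barrier of 31.9 kcal/mol at ωB97M-V/def2-TZVP//B3LYP-D3(BJ)/def2-SVP in the gas phase, in free energy (low modes after Grimme, 1 atm), above the separated molecules. A new standard state brings a barrier of 29.3 kcal/mol at ωB97M-V/def2-TZVP//B3LYP-D3(BJ)/def2-SVP in the gas phase, in free energy (harmonic, 1 M), above the separated molecules. With both changes in place, the step stands at a barrier of 30.0 kcal/mol at ωB97M-V/def2-TZVP//B3LYP-D3(BJ)/def2-SVP in the gas phase, in free energy (low modes after Grimme, 1 M), above the separated molecules.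

The level of theory is the other thing we can vary, and the geometries stay as they are. With the saddle point and the minima on both sides kept as optimised at B3LYP-D3(BJ)/def2-SVP, the barrier in electronic energy above the separated molecules in the gas phase comes to 11.8 kcal/mol at B3LYP-D3(BJ)/def2-SVP, 10.2 kcal/mol at B3LYP-D3(BJ)/6-31G(d), 16.3 kcal/mol at M06-2X/6-311+G(d,p), 15.1 kcal/mol at ωB97X-D/def2-SVP and 16.9 kcal/mol at ωB97M-V/def2-TZVP. Now take each level in turn against the level of the geometry. Going from B3LYP-D3(BJ)/def2-SVP to B3LYP-D3(BJ)/6-31G(d)//B3LYP-D3(BJ)/def2-SVP, in electronic energy in the gas phase, lowers the barrier, counted from the separated molecules, by 1.6 kcal/mol. In the other direction, going from B3LYP-D3(BJ)/def2-SVP to ωB97X-D/def2-SVP//B3LYP-D3(BJ)/def2-SVP, in electronic energy in the gas phase, raises the barrier, counted from the separated molecules, by 3.3 kcal/mol. Likewise, going from B3LYP-D3(BJ)/def2-SVP to M06-2X/6-311+G(d,p)//B3LYP-D3(BJ)/def2-SVP, in electronic energy in the gas phase, raises the barrier, counted from the separated molecules, by 4.5 kcal/mol.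

Finally, let us see where the step leads. The path has a -42.3 kcal/mol reaction energy at ωB97M-V/def2-TZVP//B3LYP-D3(BJ)/def2-SVP in the gas phase, in electronic energy, between the minima at the two ends of the path. It also has a -39.8 kcal/mol reaction energy at B3LYP-D3(BJ)/def2-SVP in the gas phase, in electronic energy, between the minima at the two ends of the path. The step shows a -50.0 kcal/mol reaction energy at ωB97M-V/def2-TZVP//B3LYP-D3(BJ)/def2-SVP in the gas phase, in electronic energy, between the separate, relaxed molecules of the two sides. The blind forecast of -42.0 kcal/mol for the reaction energy in electronic energy between the separate, relaxed molecules of the two sides at ωB97M-V/def2-TZVP//B3LYP-D3(BJ)/def2-SVP in the gas phase proved 8.0 kcal/mol too high.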